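At what point of its path does the saddle point of the step `O=[C:5]=[CH:9]F.C1[CH:7]=[CH:1]1>>O=[C:5]1[C@H:9](F)[C@H:1]2C[C@@H:7]12` lie, how does that point go with the reaction energy, and does this step go with its class?

Start with the groups on the reacting atoms. In the ketene `O=[C:5]=[CH:9]F`, C9 bears a fluorine and a hydrogen, while C5 bears the oxygen through a double bond and carries no hydrogen. C5 and C9 are joined by a double bond, so the ketene has two adjacent double bonds meeting at C5. In the alkene `[CH:1]1=[CH:7]C1`, C1 and C7 each bear one hydrogen and are joined by a double bond. A methylene carbon stands next to both of them and is bonded to each. That partner is a ring of three carbons as drawn. The product `O=C1[C@H](F)[C@H]2C[C@@H]12` holds a four-membered ring and a three-membered ring that share one bond, and the four-membered ring carries a ketone group.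

As drawn, from left to right, this step is a [2+2] cycloaddition of a ketene with an alkene to a cyclobutanone.

Two bonds form, and each joins a ketene carbon to an alkene carbon. C9-C1 forms between the ketene carbon that bears the fluorine and one ring carbon of the alkene. C5-C7 forms between the ketene carbon that bears the oxygen and the other ring carbon. C9-C5 drops to a single bond, and C7-C1 drops to a single bond. C9 and C5 stay bonded, and so do C7 and C1. The carbon-oxygen double bond stands unchanged in the product, where C5 is the ketone carbon. Read round the atoms, the new ring runs from C5 to C9, on to C1, on to C7 and back to C5. The methylene carbon stays bonded to C1 and C7. C9 keeps its fluorine and its hydrogen, C1 and C7 keep one hydrogen each, and all three are drawn as stereocentres. C1 and C7 bear the same groups in the alkene, whereas the two ketene carbons differ, so the two new bonds have different ends in the product. The drawing gives the bonds that change, and the share of each change reached at the saddle point comes from the calculation.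

At B3LYP-D3(BJ)/def2-SVP in the gas phase: electronic energies, counted from the complex of the two partners; a bond's progress is the share made of its change in Wiberg bond order between the path's two ends. This step's barrier is 8.6 kcal/mol and its reaction energy -62.5 kcal/mol. The saddle point in numbers: C9-C1 2.64 Å (bond order 0.17) and C5-C7 1.97 Å (bond order 0.37). On the mean the two forming bonds have come 27% of their way at the saddle point; the 53 steps of its class computed alike show a median of 41%, eight of ten between 26% and 49%: this step lies at the lower edge of that span. Halved at the median of their reaction energies, -28.4 kcal/mol, these steps show a median of 30% at the saddle points of the more downhill half and of 47% in the other half: in this class the bonds have come less far at the saddle points of the more downhill steps; this step is of the more downhill half. Its class beside two others computed alike, in the order of their median reaction energies; each gives that median and the median of how far the bonds have come at the saddle points: a 1,3-dipolar cycloaddition of an azomethine ylide to an alkene, 258 steps: -43.0 kcal/mol, 27%; this step's class, 53 steps: -28.4 kcal/mol, 41%; a four-electron ring opening of a 1-azetine, 284 steps: -6.2 kcal/mol, 46%. Of every 100 steps of this step's class 0 have the bond in C9-C1's place further along at the saddle point, 100 the one in C5-C7's place, and in 0 the two are level or no call can be made; in this step C5-C7 is the further along.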